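How high is the barrier of this step, and how much does that number differ from one level of theory to the next?

Let us start with the drawing: `Fc1cccc([C:5]#[N+:8][CH-:3][C:4](C(F)(F)F)=[CH2:2])c1>>Fc1cccc([C:5]2=[N:8][CH:3]=[C:4](C(F)(F)F)[CH2:2]2)c1`. In the reactant, C5 carries an aryl ring with one fluorine on it and is joined to N8 by a triple bond. N8 bears the positive charge and C3 the negative one. Next to C3 stands C4, which carries the trifluoromethyl group, and C4 is doubly bonded to the methylene end, C2. C5 and C2 are the two ends of this chain, so the new bond C5-C2 closes a five-membered ring of C5, N8, C3, C4 and C2. In the product, C3-C4 rises to a double bond and C4-C2 drops to a single bond, while C5-N8 is drawn double.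

As drawn, from left to right, this step is a 1,5-electrocyclisation of a C-vinyl nitrile ylide.

The saddle point and the minima on both sides were optimised at B3LYP-D3(BJ)/def2-SVP, and every other level here is a single point on those geometries. Two questions are open. How high does the barrier stand at each level? And how far from the value at the geometry's own level do the others lie?

One convention comes ahead of any number: the setting, unless another is named: electronic energy, B3LYP-D3(BJ)/def2-SVP, the gas phase, with a barrier measured from the reactant at its lowest located minimum. On this footing the calculation gives a barrier that comes to 12.7 kcal/mol above the reactant at its lowest located minimum, in electronic energy at B3LYP-D3(BJ)/def2-SVP in the gas phase. Now the single points, one basis set after another. The first of them brings a barrier that comes to 11.5 kcal/mol above the reactant at its lowest located minimum, in electronic energy at B3LYP-D3(BJ)/6-31G(d)//B3LYP-D3(BJ)/def2-SVP in the gas phase. The second yields a barrier that comes to 11.1 kcal/mol above the reactant at its lowest located minimum, in electronic energy at B3LYP-D3(BJ)/def2-TZVP//B3LYP-D3(BJ)/def2-SVP in the gas phase. The third single point, with another method as well, has a barrier that comes to 10.6 kcal/mol above the reactant at its lowest located minimum, in electronic energy at ωB97X-D/def2-TZVP//B3LYP-D3(BJ)/def2-SVP in the gas phase.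

And the step as a whole, from reactant to product? We begin again with the geometry's own level, which has a reaction energy that comes to -43.5 kcal/mol between the reactant and the product, each at its lowest located minimum, in electronic energy at B3LYP-D3(BJ)/def2-SVP in the gas phase. The first single point brings a reaction energy that comes to -45.5 kcal/mol between the reactant and the product, each at its lowest located minimum, in electronic energy at B3LYP-D3(BJ)/6-31G(d)//B3LYP-D3(BJ)/def2-SVP in the gas phase. The second yields a reaction energy that comes to -43.3 kcal/mol between the reactant and the product, each at its lowest located minimum, in electronic energy at B3LYP-D3(BJ)/def2-TZVP//B3LYP-D3(BJ)/def2-SVP in the gas phase. The third has a reaction energy that comes to -51.9 kcal/mol between the reactant and the product, each at its lowest located minimum, in electronic energy at ωB97X-D/def2-TZVP//B3LYP-D3(BJ)/def2-SVP in the gas phase.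

That leaves the shifts of the barrier against the geometry's own level, taken in the same order. For the first single point, with B3LYP-D3(BJ)/def2-SVP as the reference, B3LYP-D3(BJ)/6-31G(d)//B3LYP-D3(BJ)/def2-SVP gives a barrier, counted from the reactant at its lowest located minimum, that is 1.2 kcal/mol lower, in electronic energy in the gas phase. For the second, with B3LYP-D3(BJ)/def2-SVP as the reference, B3LYP-D3(BJ)/def2-TZVP//B3LYP-D3(BJ)/def2-SVP gives a barrier, counted from the reactant at its lowest located minimum, that is 1.6 kcal/mol lower, in electronic energy in the gas phase. And for the third, with B3LYP-D3(BJ)/def2-SVP as the reference, ωB97X-D/def2-TZVP//B3LYP-D3(BJ)/def2-SVP gives a barrier, counted from the reactant at its lowest located minimum, that is 2.1 kcal/mol lower, in electronic energy in the gas phase.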